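Bonds to make in `COC(=O)[CH:7]=[N+:6]=[N-:3].COC[CH:9]=[CH2:4]>>COC[C@H:9]1[N:3]=[N:6][C@@H:7](C(=O)OC)[CH2:4]1`: C7-C4 and N3-C9. As drawn, from left to right, this step is a 1,3-dipolar cycloaddition of a diazo compound to an alkene. Bonds to break outright: none as drawn. C7-N6 drops to a single bond, and C4-C9 drops to a single bond. N6-N3 is drawn double on both sides of the arrow.

Keep the partners straight. The diazo compound `COC(=O)[CH:7]=[N+:6]=[N-:3]` is methyl diazoacetate. Its carbon C7 carries one hydrogen and the methyl ester group, and it is double-bonded to N6, the central nitrogen, which has the formal plus charge. N3 is the terminal nitrogen, bound to N6 alone, and it has the formal minus charge. The new bonds land on the two ends of this chain, C7 and N3; N6 gets no new bond.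

The alkene `[CH2:4]=[CH:9]COC` is allyl methyl ether. Its double bond runs between C9 and C4. C4 is the methylene end, with two hydrogens and nothing else. C9 carries one hydrogen and the methoxymethyl group, a methylene joined to an ether oxygen that has a methyl on its other side. The ester group and the ether oxygen stay outside the list of changing bonds.

Pairing, as drawn: C7 takes the methylene end C4, and N3 takes the substituted carbon C9.

The product `COC[C@@H:9]1[CH2:4][C@H:7](C(=O)OC)[N:6]=[N:3]1` has a new five-membered ring with a nitrogen-nitrogen double bond inside it and no formal charges. C4 is now a ring methylene, and C7 and C9 are stereocentres, each with its configuration drawn.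

Electronic energies in the gas phase, barriers from the separated molecules; both levels on geometries from B3LYP-D3(BJ)/def2-SVP. This step's barrier is 22.3 kcal/mol at B3LYP/def2-SVP and 14.2 kcal/mol at B3LYP-D3(BJ)/def2-SVP: it moves by -8.1 kcal/mol. For that change the class's median is -8.4 kcal/mol over 633 steps computed alike; eight of ten lie between -10.2 kcal/mol and -6.8 kcal/mol; this step lies inside that span. Add the class's median to a barrier at B3LYP/def2-SVP: in eight of ten or more of these steps the sum lay within 1.8 kcal/mol of the barrier at B3LYP-D3(BJ)/def2-SVP; on a next step of the class allow for as much. For this step too the sum came within the allowance: 13.9 kcal/mol, 0.3 kcal/mol from its barrier at B3LYP-D3(BJ)/def2-SVP.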